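Student: If I quote a barrier for this rearrangement, how far does the number move when the level changes?

Tutor: Let us begin with the structures. The reactant is `[H]/[N:5]=[C:2](C)/[C:1](C)=[C:3](/[OH:6])[NH2:8]`. C2 carries a methyl group and is doubly bonded to N5, an imine nitrogen with one hydrogen. C2 is singly bonded to C1, which carries the other methyl group and is doubly bonded to C3. On C3 sit two heteroatom groups: the hydroxyl group with O6 and the amino group with N8.

The product is `[H]/[O+:6]=[C-:3]\[C:1]1(C)[NH:5][C:2]1(C)[NH2:8]`. Here C1, C2 and N5 make up a ring of three atoms, and the amino group now stands on C2. C3 has kept only C1 and O6 as neighbours; it is drawn with a negative formal charge, O6 with a positive one.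

From these two drawings the changes can be read. C2-N8 forms and C1-N5 forms, while C3-N8 breaks. C2-N5 drops to a single bond, C3-C1 drops to a single bond, and C3-O6 rises to a double bond. The amino group thus moves from C3 to C2 in the same step in which the small ring closes. At the saddle point the reacting atoms form a ring of five atoms.

How high is the climb to that saddle point, and how does the number depend on the level that is named with it? One convention before any energy: what follows is electronic energy at B3LYP-D3(BJ)/def2-SVP in the gas phase wherever nothing else is named, with each barrier counted from the minimum at the reactant end of the path.

The geometry's own level comes with a dispersion term. Taking that term away leaves the name otherwise unchanged, and at B3LYP-D3(BJ)/def2-SVP, in electronic energy, the D3(BJ) dispersion term moves the barrier, counted from the minimum at the reactant end of the path, by 0.1 kcal/mol, which counts as about the same.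

Next, what do the other two levels give? All four values can be set side by side: on the geometries optimised at B3LYP-D3(BJ)/def2-SVP, the saddle point's and those of the minima on both sides, the barrier in electronic energy above the minimum at the reactant end of the path in the gas phase comes to 92.9 kcal/mol at B3LYP-D3(BJ)/def2-SVP, 92.8 kcal/mol at B3LYP/def2-SVP, 91.5 kcal/mol at M06-2X/def2-TZVP and 89.1 kcal/mol at ωB97M-V/def2-TZVP.

Now each shift against the geometry's own level. For the one, in electronic energy in the gas phase, the change from B3LYP-D3(BJ)/def2-SVP to M06-2X/def2-TZVP//B3LYP-D3(BJ)/def2-SVP lowers the barrier, counted from the minimum at the reactant end of the path, by 1.3 kcal/mol. For the other, in electronic energy in the gas phase, the change from B3LYP-D3(BJ)/def2-SVP to ωB97M-V/def2-TZVP//B3LYP-D3(BJ)/def2-SVP lowers the barrier, counted from the minimum at the reactant end of the path, by 3.8 kcal/mol.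

And where does the product end of the path lie? The geometry's own level yields a 65.1 kcal/mol reaction energy in electronic energy between the minima at the two ends of the path at B3LYP-D3(BJ)/def2-SVP in the gas phase. The single points then give a 61.4 kcal/mol reaction energy in electronic energy between the minima at the two ends of the path at M06-2X/def2-TZVP//B3LYP-D3(BJ)/def2-SVP in the gas phase and, beside it, a 59.7 kcal/mol reaction energy in electronic energy between the minima at the two ends of the path at ωB97M-V/def2-TZVP//B3LYP-D3(BJ)/def2-SVP in the gas phase.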